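The question asks which bonds are made and broken in `COc1ccc(/[CH:4]=[CH:6]/[CH2:7][SiH3:8])cc1>>COc1ccc([C@H:4]([CH:6]=[CH2:7])[SiH3:8])cc1`, and what barrier belongs to this step. The step drawn here, read from left to right, is a 1,3-silyl shift of an allylsilane.

The bond to be made is Si8-C4 and the bond to be broken is Si8-C7. In the same step C6-C4 drops to a single bond and C7-C6 rises to a double bond.

The reactant has a benzene ring with two groups para to each other: a methoxy group and a three-carbon chain attached through C4. In that chain C4 carries one hydrogen and the ring, and it is doubly bonded to C6, which carries one hydrogen. This double bond is drawn trans. C7 is a methylene carbon joined to C6 and to Si8. Si8 bears three hydrogens, and C7 is its one carbon neighbour. The silyl group leaves one end of the three-carbon chain and ends on the other, the end that carries the benzene ring. C6 stands between the two ends in both structures, and it is bonded to silicon in neither.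

In the product `[CH2:7]=[CH:6][C@H:4]([SiH3:8])c1ccc(OC)cc1`, C4 now bears the ring, its hydrogen, the silyl group and C6. These four different groups make C4 a stereocentre, drawn with one configuration. C6 and C7 now form a terminal vinyl group, with C7 as the methylene end. The benzene ring and the methoxy group stand on both sides as drawn, and each reacting atom keeps its hydrogens: one on C4, one on C6, two on C7, three on Si8.

Gas phase, electronic energies, barriers from the reactant at its lowest located minimum; the geometries come from B3LYP-D3(BJ)/def2-SVP. This step's barrier reads 48.8 kcal/mol at B3LYP-D3(BJ)/def2-SVP and 47.5 kcal/mol at B3LYP-D3(BJ)/def2-TZVP, a move by -1.3 kcal/mol. For that change the class's median is -1.3 kcal/mol over 138 steps computed alike; eight of ten lie between -1.6 kcal/mol and -0.9 kcal/mol; this step lies inside that span. The barrier at B3LYP-D3(BJ)/def2-SVP with the class's median added came within 0.4 kcal/mol of the barrier at B3LYP-D3(BJ)/def2-TZVP in eight of ten or more of these steps: allow for as much on a next step of the class. For this step too the sum came within the allowance: 47.5 kcal/mol, 0.0 kcal/mol from its barrier at B3LYP-D3(BJ)/def2-TZVP; without the median added the miss is 1.3 kcal/mol; this step is one of the 138 steps counted.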